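`CC(C)(c1ccncc1)[C:4]#[CH:6].C[S:9][OH:3]`

Take the bonds to be made and broken, C6-H3, C4-S9 and O3-H3, straight from the drawing: `CC(C)(c1ccncc1)[C:4]#[CH:6].C[S:9][OH:3]>>CC(C)(c1ccncc1)[C:4](=[CH2:6])[S@@:9](C)=[O:3]`. The step drawn here, read from left to right, is a syn addition of a sulfenic acid to an alkyne over five centres, giving the vinyl sulfoxide.

What are you looking at on the left? One molecule, `[CH:6]#[C:4]C(C)(C)c1ccncc1`, is a terminal alkyne, with its triple bond between C4 and C6. C6 carries one hydrogen of its own. C4 is bonded to a carbon that bears two methyl groups and a pyridine ring. That ring has six atoms, one of them nitrogen, and it is attached through the carbon opposite the nitrogen. The other molecule, `C[S:9][OH:3]`, is the sulfenic acid: S9 holds a methyl group and O3, and O3 holds H3. And on the right? There is one molecule, `[CH2:6]=[C:4]([S@@:9](C)=[O:3])C(C)(C)c1ccncc1`, the vinyl sulfoxide. Which bonds are new? C6-H3 forms, and C6 becomes a methylene end with two hydrogens. C4-S9 forms and joins the two molecules at the inner alkyne carbon. Which bond is gone? O3-H3 breaks, as H3 passes from O3 to C6. C6-C4 drops to a double bond. What surrounds sulfur in the product? S9 is bonded to C4 and to its methyl group, and it is drawn with a double bond to O3. S9 is also drawn as a stereocentre with one defined configuration. C4 bears no hydrogen on either side.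

Both levels are run on one set of geometries, from B3LYP-D3(BJ)/def2-SVP; all energies are electronic energies in the gas phase; by reaction energy is meant the difference between the separate, relaxed molecules of the two sides. For this step the calculation gives a reaction energy of -27.7 kcal/mol at M06-2X/def2-TZVP and of -30.5 kcal/mol at ωB97M-V/def2-TZVP: a shift of -2.8 kcal/mol. In this class, with 289 steps counted, the shift has a median of -2.9 kcal/mol, eight of ten from -3.4 kcal/mol to -2.6 kcal/mol; this step, one of those counted, lies inside that span. For a further step of this class, the estimate of the reaction energy at ωB97M-V/def2-TZVP is the value at M06-2X/def2-TZVP less 2.9 kcal/mol, with a margin of 0.5 kcal/mol (how far the span above reaches from its median); the margin tells how well the one level can stand in for the other in this class, not how accurate either is. Worked on this step, -27.7 kcal/mol less 2.9 kcal/mol makes -30.6 kcal/mol, where ωB97M-V/def2-TZVP gives -30.5 kcal/mol, 0.1 kcal/mol away, inside the margin.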